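Notes to self: peracid oxygen transfer, one group swapped. The drawing first: `C[C:5](Cl)=[CH2:4].O=[N+]([O-])c1cccc([C:6](=[O:8])[O:1][OH:7])c1>>C[C@:5]1(Cl)[CH2:4][O:7]1.O=[N+]([O-])c1cccc([C:6]([OH:8])=[O:1])c1`. The alkene `[CH2:4]=[C:5](C)Cl` has a chlorine and a methyl group on C5, and C4 is a bare methylene end. The peracid `[O:8]=[C:6]([O:1][OH:7])c1cccc([N+](=O)[O-])c1` brings the chain C6-O1-O7-H7, with the carbonyl oxygen O8 on C6. The other member keeps the same peracid and has a second methyl group in place of the chlorine: `[CH2:4]=[C:5](C)C`. The change therefore sits directly on C5, an atom that gains a bond to O7. As drawn, O7 leaves O1 and joins both C4 and C5, closing the ring of `C[C@:5]1(Cl)[CH2:4][O:7]1`, while H7 goes from O7 to O8.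

From the structures alone, the forecaster reasoned that the barrier would track the electron richness of the double bond. It reasoned that a methyl group would push electron density into the double bond and would steady the positive charge building on C5. The forecaster expected a chlorine on C5 to do the opposite on balance, with its inductive pull leaving a poorer partner for the electrophilic oxygen. The forecaster concluded that the methyl member would have the lower barrier and would sit below the chloro member by a definite gap.

Conventions: here the level is ωB97M-V/def2-TZVP//B3LYP-D3(BJ)/def2-SVP in the gas phase, energies are told in electronic energy and a barrier is measured from the separated molecules, save where something else is named. On the direction, the blind forecast that the methyl member would have the lower barrier holds: the barrier in electronic energy above the separated molecules at ωB97M-V/def2-TZVP//B3LYP-D3(BJ)/def2-SVP in the gas phase for the chloro member, 23.2 kcal/mol, is higher than that for the methyl member, 18.3 kcal/mol. The blind forecast of 3.5 kcal/mol for the gap by which the methyl member would lie below the other, both barriers taken in electronic energy above the separated molecules at ωB97M-V/def2-TZVP//B3LYP-D3(BJ)/def2-SVP in the gas phase, came out 1.4 kcal/mol too small, which counts as a hit. As one plain difference, the barrier in electronic energy above the separated molecules at ωB97M-V/def2-TZVP//B3LYP-D3(BJ)/def2-SVP in the gas phase of the chloro member lies 4.9 kcal/mol above that of the methyl member.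

Now the transition states. A note before reading them: charges are IAO charges and bond orders are Wiberg bond orders in the IAO basis, at B3LYP-D3(BJ)/def2-SVP. The change sits on C5. The bond to ask about next is C5-O7. C5-O7 at the transition state of the chloro member, 2.25 Å, is longer than that bond at the transition state of the methyl member, 2.18 Å. Its partner at the other carbon is C4-O7. C4-O7 at the transition state of the methyl member, 2.09 Å, is longer than that bond at the transition state of the chloro member, 1.95 Å. Within the chloro member, C4-O7 at the transition state of the chloro member, 1.95 Å, is shorter than C5-O7, 2.25 Å, and C4-O7 is further along than C5-O7 at the transition state of the chloro member. Within the methyl member, C5-O7 at the transition state of the methyl member, 2.18 Å, is longer than C4-O7, 2.09 Å.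

Next comes O7-O1, the peroxide bond that breaks. O7-O1 at the transition state of the methyl member, 1.80 Å, is shorter than that bond at the transition state of the chloro member, 1.84 Å. For the chloro member, O7-O1 is further along than C5-O7 at the transition state of the chloro member. For the methyl member, O7-O1 is further along than O7-H7 at the transition state of the methyl member.

The remaining drawn change is the passage of H7 from O7 to O8. The two members are about the same in the H7-O8 distance, the O7-H7 distance, the charge on O7, the charge on H7, the charge on O1 and the charge on O8, all at the transition state. On C5 itself, the charge on C5 at the transition state of the chloro member, 0.09 e, is more negative than that at the transition state of the methyl member, 0.14 e. Placing the step on its path, the transition state is early in both members. As for where the step ends, the reaction energy in electronic energy between the separate, relaxed molecules of the two sides at ωB97M-V/def2-TZVP//B3LYP-D3(BJ)/def2-SVP in the gas phase for the methyl member, -52.7 kcal/mol, and that for the chloro member, -51.8 kcal/mol, are about the same.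

And the C4-O7 distance at the transition state, beside the barrier?

In this pair the lower barrier in electronic energy above the separated molecules at ωB97M-V/def2-TZVP//B3LYP-D3(BJ)/def2-SVP in the gas phase goes with the longer C4-O7 distance at the transition state.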